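Which bonds have to change in `O=[C:7]=[C:2](Cl)Cl.C[C:5]#[CH:1]>>C[C:5]1=[CH:1][C:7](=O)[C:2]1(Cl)Cl`? Two have to be made: C2-C5 and C7-C1, each joining a carbon of one molecule to a carbon of the other. None has to be broken outright: C2-C7 drops to a single bond, while C1-C5, drawn triple on the left, stands double on the right. The four carbons C1, C2, C5 and C7 then make up the ring of the product, and the carbon-oxygen bond on C7 stays in place. As drawn, from left to right, this step is a [2+2] cycloaddition of a ketene with an alkyne to a cyclobutenone.

What has to be known before any barrier means anything? The level comes first. The saddle point and the minima on both sides were optimised at B3LYP-D3(BJ)/def2-SVP, and every other level here is a single point on those structures. Energies are given in electronic energy at B3LYP-D3(BJ)/def2-SVP in the gas phase, unless something else is named, and a barrier is counted from the separated molecules.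

How high is the saddle point, then, and how much energy does the whole step release? The calculation finds a barrier of 9.2 kcal/mol in electronic energy above the separated molecules at B3LYP-D3(BJ)/def2-SVP in the gas phase. Beside it stands a reaction energy in electronic energy between the separate, relaxed molecules of the two sides at B3LYP-D3(BJ)/def2-SVP in the gas phase that comes to -59.5 kcal/mol.

How far do these two figures depend on the level? One term can be examined on its own. At B3LYP-D3(BJ)/def2-SVP, in electronic energy, the D3(BJ) dispersion term lowers the barrier, counted from the separated molecules, by 5.8 kcal/mol. With that term taken away, the step has a barrier of 15.0 kcal/mol in electronic energy above the separated molecules at B3LYP/def2-SVP//B3LYP-D3(BJ)/def2-SVP in the gas phase. Its companion is a reaction energy in electronic energy between the separate, relaxed molecules of the two sides at B3LYP/def2-SVP//B3LYP-D3(BJ)/def2-SVP in the gas phase that comes to -53.6 kcal/mol.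

What happens with another functional? Three levels of that kind remain, each with its own basis set, and each has to be asked the same questions.

The first is M06-2X/6-31G(d). Here the step shows a barrier of 11.9 kcal/mol in electronic energy above the separated molecules at M06-2X/6-31G(d)//B3LYP-D3(BJ)/def2-SVP in the gas phase. Next to that barrier comes a reaction energy in electronic energy between the separate, relaxed molecules of the two sides at M06-2X/6-31G(d)//B3LYP-D3(BJ)/def2-SVP in the gas phase that comes to -61.4 kcal/mol. And the shift against the level of the optimisation? In electronic energy in the gas phase, the change from B3LYP-D3(BJ)/def2-SVP to M06-2X/6-31G(d)//B3LYP-D3(BJ)/def2-SVP raises the barrier, counted from the separated molecules, by 2.7 kcal/mol.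

The second is M06-2X/6-311+G(d,p). The calculation now arrives at a barrier of 13.5 kcal/mol in electronic energy above the separated molecules at M06-2X/6-311+G(d,p)//B3LYP-D3(BJ)/def2-SVP in the gas phase. With it goes a reaction energy in electronic energy between the separate, relaxed molecules of the two sides at M06-2X/6-311+G(d,p)//B3LYP-D3(BJ)/def2-SVP in the gas phase that comes to -57.0 kcal/mol. What is the shift this time? In electronic energy in the gas phase, the change from B3LYP-D3(BJ)/def2-SVP to M06-2X/6-311+G(d,p)//B3LYP-D3(BJ)/def2-SVP raises the barrier, counted from the separated molecules, by 4.4 kcal/mol.

The third is M06-2X/def2-TZVP. For this one the step has a barrier of 15.1 kcal/mol in electronic energy above the separated molecules at M06-2X/def2-TZVP//B3LYP-D3(BJ)/def2-SVP in the gas phase. Alongside stands a reaction energy in electronic energy between the separate, relaxed molecules of the two sides at M06-2X/def2-TZVP//B3LYP-D3(BJ)/def2-SVP in the gas phase that comes to -53.3 kcal/mol. One question remains, the shift once again. In electronic energy in the gas phase, the change from B3LYP-D3(BJ)/def2-SVP to M06-2X/def2-TZVP//B3LYP-D3(BJ)/def2-SVP raises the barrier, counted from the separated molecules, by 6.0 kcal/mol.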